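How high is the barrier of this step, and how close can somebody come who has only the drawing?

Start with what the forecaster could see: the structures, the bonds that change, the level, the medium and what was asked. No number of the calculation was in its view. The step as drawn is `[O-][N+](c1c(nc(NCCO)[c:7]([Cl:5])n1)N)=O.C1CC[NH:9]C1>>[NH+:9]1([c:7]2nc(c(nc2NCCO)N)[N+]([O-])=O)CCCC1.[Cl-:5]`. The change drawn is an attack by a neutral amine at a heteroaryl carbon that carries chlorine. In the substrate C7 bears Cl5, and in the pyrrolidine N9 carries one hydrogen. On the right of the arrow C7 is bonded to N9, which bears a positive charge, and Cl5 stands apart as chloride. So C7-N9 forms and C7-Cl5 breaks.

The forecaster reasoned that the ring nitrogen next to C7 would accept negative charge well. It thought the nitro group meta to C7 could act only inductively. The forecaster expected the amino group and the hydroxyethylamino group to push electron density into the positions where negative charge would build. The forecaster judged the ring a rather poor electrophile. The forecaster argued that in the gas phase little would support the separated charges beyond their internal attraction and a weak contact from the hydrogen on N9 to Cl5. The forecaster inferred a value for the barrier from these points. It thought that weak contact and the strong basicity of the pyrrolidine would keep the barrier from climbing further. The forecaster reasoned that the poor ring and the poor support for charge would make the transition state fairly advanced. It pictured C7-N9 as close to a finished bond. It pictured C7-Cl5 as clearly stretched, with C7 turning tetrahedral.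

Now to the calculation. The origin of the energies and geometries is OrbMol v2, a neural network potential. Barriers start from the partners' complex, in gas-phase electronic energy. For this step the calculation arrives at a barrier that comes to 28.8 kcal/mol. The blind forecast of 33.0 kcal/mol for the barrier turned out 4.2 kcal/mol too high. For the step as a whole, the computation shows a reaction energy that comes to -17.4 kcal/mol from one end of the path to the other, the products lying together as an ion pair. A single arrangement and conformer of the partners was followed, and a lower one is not ruled out.

Next, the geometry and the electrons. GFN2-xTB gave both the charges and the Wiberg bond orders. Across the two molecules, the pyrrolidine has given up electron density at the saddle point, and the substrate has taken up electron density at the saddle point. The two changing bonds appear as C7-N9 with a bond order of 0.53 in the transition state and C7-Cl5 with a bond order of 0.71. In length, the computed structure shows a C7-N9 length of 1.77 Å at the saddle. The forecast of 1.70 Å for C7-N9 came out 0.07 Å too short. The same bond appears as C7-N9 measuring 1.46 Å at the end of the path. For the bond to chlorine, the computed structures give C7-Cl5 measuring 1.74 Å at the path's start and C7-Cl5 measuring 1.95 Å in the transition state. The forecast of 2.25 Å for C7-Cl5 lay 0.30 Å too long. The potential was trained to match ωB97M-V/def2-TZVPD. One shift fitted to DFT on similar steps lowered the energy of the saddle point by three tenths of a kcal/mol.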